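How high is the barrier for this turn? I go to the drawing for a first look. `c1cc[cH:6][c:4]([C:5]([NH:2][c:8]2[c:7](C(N[C@H]3CC[C@@H](CC3)OC)=O)n[nH]c2)=[O:3])c1` OrbMol v2 (a neural network potential) provided both energies and geometries. I read the chain from one end. A methoxy group sits on a cyclohexane ring. The opposite ring carbon carries an amide nitrogen, and the carbonyl of that amide sits on C7 of a pyrazole ring. C8 stands beside C7 in that ring, and C8 holds N2. N2 carries H2 and the carbonyl carbon C5. C5 carries O3 and C4, and C4 belongs to a benzene ring, with C6 as its ring neighbour. What happens here is a rotation about the bond from carbon to nitrogen in an N-aryl amide. The axis is C5-N2, with O3 and C4 on one side and H2 and C8 on the other.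

The drawing leaves me several questions. Which group faces O3 at each end of the path? How do H2 and C8 travel around the axis? Does C5-N2 stretch on the way? Does N2 stay in one plane? Do the pyrazole and benzene rings sit still? I take them in turn. At the start C8 stands on the side of O3, and at the end H2 does. At the start the dihedral angle O3-C5-N2-H2 is about 175°, at the transition state 64°, at the end about 10°. The torsion O3-C5-N2-C8 is about 0° at the start, -63° at the transition state and about -160° at the end. At the saddle point both groups on N2 lean toward O3, one on each face of the carbonyl plane.

Now I check the axis. C5-N2 reads 1.44 Å at the saddle, against 1.36 Å at the start and 1.37 Å at the end. The angle sum at N2 reads about 340° in the transition state, against 360° at the start and 359° at the end. At the start C5-C4 is 1.50 Å, at the transition state 1.49 Å, at the end 1.50 Å.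

Then I look at the rings. C8-N2 turns as well on the way. At the saddle point the tilt about C8-N2, counted from flat, comes to about 35°; it is about 0° at the start and about 0° at the end. A turn about C5-C4 comes with the motion. At the saddle point the twist about C5-C4 (zero when flat) comes to about 0°; it is about 20° at the start and about 50° at the end. OrbMol v2 approximates ωB97M-V/def2-TZVPD.

I turn to the energies and fix the scale. The scale is gas-phase electronic energy, from the first minimum. The climb takes a 19.1 kcal/mol barrier. The path started from one starting conformer. That leaves 11.1 kcal/mol for the reverse step. The end lies 8.0 kcal/mol above the start. I keep one limit in view. Just one of the two ways over the top was computed.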